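The ring of atoms in which the bonds change is the place to begin, and it has to be read from the reaction as drawn: `CO[c:3]1o[cH:1][cH:7][cH:2]1.C1CC([CH:5]=[O:6])C1>>CO[C@@:3]12O[C@@H:1]([CH:7]=[CH:2]1)[O:6][C@H:5]2C1CCC1`. At the saddle point the reacting atoms form a ring of six, C3, C2, C7, C1, O6 and C5, and the shape of this transition state is endo, with cyclobutyl as the reference group. What does each partner bring to that ring? In the diene `CO[c:3]1[cH:2][cH:7][cH:1]o1`, C3 carries the methoxy group, and C3 and C1 are the two ring carbons bonded to the ring oxygen. In `[O:6]=[CH:5]C1CCC1`, C5 carries the cyclobutyl ring and is doubly bonded to O6. Two bonds form: C3-C5 and C1-O6. C5-O6 drops to a single bond, C3-C2 and C7-C1 drop to single bonds, and C2-C7 rises to a double bond. The product `CO[C@@:3]12[CH:2]=[CH:7][C@@H:1]([O:6][C@H:5]1C1CCC1)O2` keeps the ring oxygen as a bridge between C3 and C1. The step drawn here, read from left to right, is a hetero-Diels-Alder reaction of a diene with a heterodienophile.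

What has to be known next is the height of this step, and a height means nothing until its level is stated. The saddle point and the minima on both sides were optimised at B3LYP-D3(BJ)/def2-SVP in the gas phase, and every other level here is a single point on those structures. The setting, unless another is named: electronic energy, B3LYP-D3(BJ)/def2-SVP, the gas phase, with a barrier measured from the separated molecules. How far does the barrier differ from level to level? How far does the reaction energy differ? A sceptic asks for both before quoting any one number.

Begin with the differences alone. What does the first of the other levels do? In electronic energy in the gas phase, the change from B3LYP-D3(BJ)/def2-SVP to B3LYP/6-31G(d)//B3LYP-D3(BJ)/def2-SVP raises the barrier, counted from the separated molecules, by 6.8 kcal/mol. And a second functional on the basis set of the geometry's own level? In electronic energy in the gas phase, the change from B3LYP-D3(BJ)/def2-SVP to ωB97X-D/def2-SVP//B3LYP-D3(BJ)/def2-SVP raises the barrier, counted from the separated molecules, by 1.5 kcal/mol. And that second functional on another basis set? In electronic energy in the gas phase, the change from B3LYP-D3(BJ)/def2-SVP to ωB97X-D/def2-TZVP//B3LYP-D3(BJ)/def2-SVP raises the barrier, counted from the separated molecules, by 5.0 kcal/mol.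

Only now come the heights themselves, in the same order, with the geometry's own level at the head. The starting value is a 22.8 kcal/mol barrier above the separated molecules, in electronic energy at B3LYP-D3(BJ)/def2-SVP in the gas phase. The next entry is a 29.6 kcal/mol barrier above the separated molecules, in electronic energy at B3LYP/6-31G(d)//B3LYP-D3(BJ)/def2-SVP in the gas phase. Then comes a 24.3 kcal/mol barrier above the separated molecules, in electronic energy at ωB97X-D/def2-SVP//B3LYP-D3(BJ)/def2-SVP in the gas phase. The last entry is a 27.8 kcal/mol barrier above the separated molecules, in electronic energy at ωB97X-D/def2-TZVP//B3LYP-D3(BJ)/def2-SVP in the gas phase.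

One question is left: how do the two sides of the step stand against each other at each level? The geometry's own level gives a reaction energy of 3.1 kcal/mol between the separate, relaxed molecules of the two sides, in electronic energy at B3LYP-D3(BJ)/def2-SVP in the gas phase. Next in the order stands a reaction energy of 8.5 kcal/mol between the separate, relaxed molecules of the two sides, in electronic energy at B3LYP/6-31G(d)//B3LYP-D3(BJ)/def2-SVP in the gas phase. Then comes a reaction energy of -1.1 kcal/mol between the separate, relaxed molecules of the two sides, in electronic energy at ωB97X-D/def2-SVP//B3LYP-D3(BJ)/def2-SVP in the gas phase. The set closes with a reaction energy of 2.9 kcal/mol between the separate, relaxed molecules of the two sides, in electronic energy at ωB97X-D/def2-TZVP//B3LYP-D3(BJ)/def2-SVP in the gas phase.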